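`C1C[N+:9]([O-:3])=[CH:8]C1.C1COC([C:2]#[CH:7])O1`

The bonds to be made are C8-C7 and O3-C2, and the reaction as drawn is `C1C[N+:9]([O-:3])=[CH:8]C1.C1COC([C:2]#[CH:7])O1>>C1C[N:9]2[O:3][C:2](C3OCCO3)=[CH:7][C@H:8]2C1`. As drawn, from left to right, this step is a 1,3-dipolar cycloaddition of a nitrone to an alkyne. The nitrone `[O-:3][N+:9]1=[CH:8]CCC1` is a five-membered ring of N9, C8 and three methylene carbons. N9 carries the formal positive charge and is bonded to O3, which holds the formal negative charge; C8 is joined to N9 by the double bond and carries one hydrogen. The alkyne `[CH:7]#[C:2]C1OCCO1` is terminal: C7 carries a hydrogen, and C2 carries another five-membered ring, made of two oxygens and three carbons and attached through the carbon that lies between the two oxygens. C8-N9 drops to a single bond, and C7-C2, drawn triple in the alkyne, is drawn double in the product `[CH:7]1=[C:2](C2OCCO2)[O:3][N:9]2CCC[C@H:8]12`. The new five-membered ring holds N9, O3, C2, C7 and C8 and shares the C8-N9 bond with the old ring. N9 and O3 are now neutral, and C8 is a stereocentre bearing one hydrogen. Both barriers are electronic energies in the gas phase, counted from the complex of the two partners, on geometries from B3LYP-D3(BJ)/def2-SVP. Between B3LYP-D3(BJ)/def2-SVP and B3LYP-D3(BJ)/def2-TZVP this step's barrier moves by +1.2 kcal/mol: from 16.4 kcal/mol to 17.6 kcal/mol. That move has a median of +1.9 kcal/mol in its class (55 steps computed alike) and runs from +1.3 kcal/mol to +2.7 kcal/mol in eight of ten: this step lies under the lower end of that span. The barrier at B3LYP-D3(BJ)/def2-TZVP of a next step computed alike is estimated by its barrier at B3LYP-D3(BJ)/def2-SVP with the class's median added, give or take 0.8 kcal/mol: for eight of ten or more of the counted steps the allowance was enough. If nothing is added, this step's barrier at B3LYP-D3(BJ)/def2-SVP is 1.2 kcal/mol off the one at B3LYP-D3(BJ)/def2-TZVP; the sum with the median, 18.3 kcal/mol, is 0.7 kcal/mol off, within the allowance; the allowance is the greater distance from the median to an end of the span, so a step past the end nearer the median may still lie within it. None of the 55 steps counted is this step.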